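`COc1ccccc1[C:8]([C:9](C)=[CH2:5])=[N+:7]=[N-:6]`

A: C8 carries the group that varies: a 2-methoxyphenyl ring in `COc1ccccc1[C:8]([C:9](C)=[CH2:5])=[N+:7]=[N-:6]>>COc1ccccc1[C:8]1=[C:9](C)[CH2:5][N:6]=[N:7]1`, a methyl group in `C[C:9](=[CH2:5])[C:8](C)=[N+:7]=[N-:6]>>C[C:9]1=[C:8](C)[N:7]=[N:6][CH2:5]1`. Both members have a methyl group on C9, and C5 is a bare methylene end.

B: Which bond is new?

A: C5-N6 forms, joining the methylene end to the terminal nitrogen and closing the ring. C9-C8 rises to a double bond, and C5-C9 and C8-N7 each drop to a single bond.

B: C8 is then on neither end of the new bond. It is joined to C9 and to N7, and each of those is next to one end of C5-N6, so C8 lies two bonds from C5 and two from N6. Two things are open. What does a change at that position do to the barrier? And what does the forming bond look like at each saddle point?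

A: Take the barrier, and with it the convention for energies: the level is ωB97M-V/def2-TZVP//B3LYP-D3(BJ)/def2-SVP in the gas phase and the energies are given in electronic energy, unless something else is named; a barrier is counted from the reactant at its lowest located minimum. In the calculation, going from the methyl member to the 2-methoxyphenyl member lowers the barrier in electronic energy above the reactant at its lowest located minimum at ωB97M-V/def2-TZVP//B3LYP-D3(BJ)/def2-SVP in the gas phase by 1.1 kcal/mol, from 26.0 kcal/mol to 24.9 kcal/mol.

B: Now C5-N6 itself. How long is it in each member, and how far has it come?

A: As a convention, the bond orders are of Wiberg's kind, in the IAO basis, at B3LYP-D3(BJ)/def2-SVP. For the forming bond in the optimised structures, the two members are about the same in the C5-N6 distance and the share of its change in bond order that C5-N6 has made, all at the transition state.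

B: Where on the path does the saddle point stand?

A: Computed for the pair, the transition state is early in both members.

B: And where does the step end?

A: At the ring product, the reaction energy in electronic energy between the reactant and the product, each at its lowest located minimum at ωB97M-V/def2-TZVP//B3LYP-D3(BJ)/def2-SVP in the gas phase for the methyl member, -16.3 kcal/mol, and that for the 2-methoxyphenyl member, -16.0 kcal/mol, are about the same.

B: What do the barriers look like at the geometry's own level?

A: Taken there, the barrier in electronic energy above the reactant at its lowest located minimum at B3LYP-D3(BJ)/def2-SVP in the gas phase for the 2-methoxyphenyl member, 24.2 kcal/mol, is lower than that for the methyl member, 25.7 kcal/mol.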